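`COC(=O)[C:8]#[N+:6][N-:1]C.CO[C:5](C)=[CH2:3]`

We have two bonds to make on this board, C8-C3 and N1-C5, and as drawn nothing breaks outright. Let us write the whole step out and read it from left to right: `COC(=O)[C:8]#[N+:6][N-:1]C.CO[C:5](C)=[CH2:3]>>COC(=O)[C:8]1=[N:6][N:1](C)[C@:5](C)(OC)[CH2:3]1`. As drawn, from left to right, this step is a 1,3-dipolar cycloaddition of a nitrile imine to an alkene.

Start with the left-hand partner. C8 carries the ester group and is drawn with a triple bond to N6. N6 bears the formal positive charge. N1 bears the formal negative charge and carries a methyl group. In the second partner, C3 is the methylene end of the double bond, and C5 holds a methyl group and a methoxy group. C8 has to find C3, and N1 has to find C5. C3-C5 drops to a single bond. C8-N6 is drawn triple on the left and double on the right. In the drawn product, the ring runs C8, N6, N1, C5, C3 and back to C8, so it holds five atoms, with the ester group still on C8 and the methyl and methoxy groups still on C5.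

Two notes go in the corner of the board. For the energies, unless the sentence names something else, read every energy as electronic energy at B3LYP-D3(BJ)/def2-SVP in the gas phase and every barrier as measured from the complex of the two partners. For the bonds, the bond orders are of Wiberg's kind, in the IAO basis and the charges are IAO charges. As for the profile, the path runs in one stage.

Now we walk the path with our eyes on C8-C3 and N1-C5. Where does the transition state lie? The transition state is reached at 15% of the stretch of the path in which the bonds change. We read both distances at that place: 15% of the way along the stretch of the path in which the bonds change, the electronic energy at B3LYP-D3(BJ)/def2-SVP in the gas phase lies 8.8 kcal/mol above the complex of the two partners; C8-C3 measures 2.29 Å (bond order 0.24), N1-C5 measures 2.85 Å (0.07). How high is the climb? In the calculation the step has a barrier of 8.8 kcal/mol above the complex of the two partners, in electronic energy at B3LYP-D3(BJ)/def2-SVP in the gas phase, and beside it stands a barrier of 12.6 kcal/mol above the complex of the two partners, in electronic energy at ωB97M-V/def2-TZVP//B3LYP-D3(BJ)/def2-SVP in the gas phase. How far have the two new bonds come at that saddle point? At the transition state the two forming bonds stand, on average, at 16% of their change in bond order; under 40% counts as early and over 60% as late, so it is early; the per cent of the stretch measures something else, the place on the way.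

Do C8-C3 and N1-C5 change together, or one after the other? Along the path N1-C5 lags behind C8-C3. At what place has each of them made half of its change? C8-C3 has made half of its change by 27% of the stretch of the path in which the bonds change, and N1-C5 has made half of its change by 67% of that stretch.

Then we turn to C8-C3 and N1-C5 once more, on the far side of the barrier: 99% of the way along the stretch of the path in which the bonds change, the electronic energy at B3LYP-D3(BJ)/def2-SVP in the gas phase lies 45.3 kcal/mol below the complex of the two partners; C8-C3 measures 1.50 Å (bond order 1.00), N1-C5 measures 1.64 Å (0.83). The point at 99% of that stretch is not the path's end: its energy stands 14.5 kcal/mol above the minimum at the product end of the path. The calculation gives a reaction energy that comes to -59.8 kcal/mol between the minima at the two ends of the path, in electronic energy at B3LYP-D3(BJ)/def2-SVP in the gas phase.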